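`N#CC[C:1](CC#N)=[S+:6][O-:4].C[C:7]#[CH:5]`

The bonds we have to make are C1-C5 and O4-C7, in the step that we write on the board as `N#CC[C:1](CC#N)=[S+:6][O-:4].C[C:7]#[CH:5]>>C[C:7]1=[CH:5][C:1](CC#N)(CC#N)[S:6][O:4]1`. What has to give way is multiple bonding: C1-S6 drops to a single bond, and C5-C7, a triple bond on the left, is a double bond on the right. The step drawn here, read from left to right, is a 1,3-dipolar cycloaddition of a sulfine (a thiocarbonyl oxide) to an alkyne.

Let us read the left-hand side slowly. C1 carries two cyanomethyl groups and is bonded to S6. S6 carries the formal positive charge, and O4, bonded to S6, carries the formal negative charge. The other partner is a terminal alkyne: C7 carries the methyl group and C5 carries the hydrogen. So C1, S6 and O4 make a chain of three atoms, and the two ends of that chain, C1 and O4, are the atoms that take on new bonds. C1 goes to C5 and O4 goes to C7, so a ring closes. Counted around on the right-hand side, that ring has five atoms: C1, C5, C7, O4 and S6. The methyl group stays on C7, now next to O4, and the two cyanomethyl groups stay on C1, now next to C5.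

Three things are open for us: where on the path the transition state lies, how high it stands, and how the two new bonds share out their change. We need two conventions on the board. On energies, barriers are counted from the complex of the two partners; unless something else is named they are given in electronic energy, in the gas phase, at B3LYP-D3(BJ)/def2-SVP. On bonds, the bond orders are of Wiberg's kind, in the IAO basis.

We follow the path from the reactant end. The atoms to watch are C1, C5, O4 and C7. At 26% of the stretch of the path in which the bonds change the electronic energy at B3LYP-D3(BJ)/def2-SVP in the gas phase is 18.6 kcal/mol above the complex of the two partners, with C1-C5 at 2.28 Å (bond order 0.25), O4-C7 at 2.38 Å (0.16).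

Where does the transition state lie? The transition state comes at 34% of the stretch of the path in which the bonds change. The two forming bonds have made 29% of their change in bond order at the transition state, on average: by that measure (under 40% early, over 60% late) it is early; where it lies on the way, in per cent of the stretch, is another measure.

How high does it stand? The calculation gives a barrier in electronic energy above the complex of the two partners at B3LYP-D3(BJ)/def2-SVP in the gas phase that comes to 19.4 kcal/mol. Right beside it stands a barrier in electronic energy above the complex of the two partners at ωB97M-V/def2-TZVP//B3LYP-D3(BJ)/def2-SVP in the gas phase that comes to 26.0 kcal/mol.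

Now for the two new bonds side by side. Do they change at one moment, or one after the other? Along the path O4-C7 lags behind C1-C5. C1-C5 is half changed at 42% of the stretch of the path in which the bonds change, and O4-C7 is half changed at 57% of that stretch. The path has a single stage.

Then we look again at C1-C5 and O4-C7. At 77% of the stretch of the path in which the bonds change the electronic energy at B3LYP-D3(BJ)/def2-SVP in the gas phase is 16.1 kcal/mol below the complex of the two partners, with C1-C5 at 1.66 Å (bond order 0.92), O4-C7 at 1.78 Å (0.76). The point at 77% of that stretch is not the path's end: its energy stands 41.4 kcal/mol above the minimum at the product end of the path. For the step as drawn we have a reaction energy of -57.5 kcal/mol in electronic energy between the minima at the two ends of the path at B3LYP-D3(BJ)/def2-SVP in the gas phase. Oxidised sulfur needs a larger basis than def2-SVP. This step's reaction energy is better taken from ωB97M-V/def2-TZVP, which on the same geometries gives -50.1 kcal/mol.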